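At the reactant end of the path, before any bond has started to change, there is a single molecule, and the step as drawn takes it to two: `COC(=O)[C:8]1=[C:2](c2ccoc2)[C@H:9]2O[C@@H:7]1[CH:1]=[CH:6]2>>COC(=O)[c:8]1[c:2](-c2ccoc2)[cH:9]o[cH:7]1.[CH:6]#[CH:1]`. The step drawn here, read from left to right, is a retro-Diels-Alder loss of an alkyne from a 7-oxanorbornadiene to a furan.

What is the skeleton of the reactant? It is a bicycle. A six-membered ring of carbon atoms runs through C8, C2, C9, C6, C1 and C7, and one oxygen atom bridges C9 and C7. That oxygen closes two five-membered rings: one through C9, C2, C8 and C7, the other through C9, C6, C1 and C7. The skeleton holds two carbon-carbon double bonds, one between C2 and C8, the other between C1 and C6.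

What sits on these atoms? C8 carries a methyl ester group. C2 carries a furan ring, joined through one of its carbons that has no bond to its ring oxygen. C9 and C7, the two bridgehead carbons, each carry one hydrogen and the bridging oxygen. C9 stands next to the furan-bearing C2, and C7 stands next to the ester-bearing C8. C1 and C6 each carry one hydrogen and nothing else.

Which bonds are lost? C9-C6 breaks, and C7-C1 breaks in the same step. These are the two bonds that go, and no new bond joins atoms that were apart in the reactant. The two carbon-oxygen bonds of the bridge stay in place.

What becomes of the two pieces? C1 and C6 leave as a unit, each with its hydrogen, and C1-C6 rises to a triple bond: this is the alkyne. The other five ring atoms, the oxygen with C9, C2, C8 and C7, stay behind as the furan. In it, C9-C2 and C8-C7 each gain double-bond character, and C2-C8 drops to a single bond in the alternating drawing of that ring. The ester group and the furan ring stay on C8 and C2, so the product holds two furan rings linked by one carbon-carbon bond.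

How far along the path between these two ends does the saddle point lie, and where does this step stand among its like?

Energies are electronic, at B3LYP-D3(BJ)/def2-SVP in the gas phase, counted from the minimum at the reactant end of the path; how far a bond has come means the share made of its change in Wiberg bond order between the path's two ends. 39.4 kcal/mol up to the saddle point, +15.1 kcal/mol from end to end of the path. At the saddle point C9-C6 measures 2.21 Å (bond order 0.36) and C7-C1 measures 2.12 Å (bond order 0.40). There the two breaking bonds have come 61% of their way on the mean; in its class, 90 steps computed alike, the median is 60% and eight of ten lie between 59% and 62%: this step lies at the upper edge of that span, within a point of its end. Of these steps the half with a reaction energy of +11.2 kcal/mol or under has its saddle points at a median of 60%, the other half at 61%: within a point of each other: in this class the two halves do not part; this step is of the more uphill half. Three classes computed alike, in the order of their median reaction energies, each with that median and with the median of how far the bonds have come at its saddle points: a Diels-Alder reaction, 3,848 steps: -34.9 kcal/mol, 35%; a 1,3-dipolar cycloaddition of an azide to an alkene, 434 steps: -21.0 kcal/mol, 35%; this step's class, 90 steps: +11.2 kcal/mol, 60%. Within 2 points of the median of this step's class: there lie eight of ten or more of its steps, and so much a next step of the class has to allow for.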